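Notes to self on the cycloaddition of `C=CC(=C)OC(C)=O` with `N#C/C=C/Cl`. Start with what the drawings show. In the diene `CC(=O)O[C:4]([CH:6]=[CH2:2])=[CH2:3]`, the acetoxy group sits on C4, an inner carbon of the four-carbon chain C2, C6, C4, C3. The two ends, C2 and C3, are both methylene carbons. In the alkene `N#C/[CH:8]=[CH:5]/Cl`, C8 carries the cyano group and C5 carries the chlorine, and the two substituents are drawn trans across the double bond.

The product `CC(=O)O[C:4]1=[CH:6][CH2:2][C@H:5](Cl)[C@@H:8](C#N)[CH2:3]1` is a six-membered carbocycle. Two new bonds are needed to get there: C2-C5 forms and C3-C8 forms. So the chlorine-bearing carbon ends up next to C2, and the cyano-bearing carbon next to C3, which is the methylene attached to the acetoxy carbon. Among the old bonds, C2-C6 drops to a single bond, C4-C3 drops to a single bond, C5-C8 drops to a single bond, and C6-C4 rises to a double bond. The acetoxy group therefore stays on an alkene carbon in the product.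

At the saddle point the reacting atoms form a ring of six atoms, and the approach is exo.

Convention for everything below: the level is B3LYP-D3(BJ)/def2-SVP in the gas phase and the energies are given in electronic energy, unless something else is named; a barrier is counted from the separated molecules. All structures were optimised there; the other levels are single points on those structures.

Questions to keep in mind. How does the barrier respond when the level is changed on these structures? Which way does each shift go, and by how much?

Shifts next, starting with the level that keeps the basis set of the geometries. In electronic energy in the gas phase, the change from B3LYP-D3(BJ)/def2-SVP to ωB97X-D/def2-SVP//B3LYP-D3(BJ)/def2-SVP raises the barrier, counted from the separated molecules, by 4.6 kcal/mol. For the second change of level, in electronic energy in the gas phase, the change from B3LYP-D3(BJ)/def2-SVP to ωB97X-D/6-311+G(d,p)//B3LYP-D3(BJ)/def2-SVP raises the barrier, counted from the separated molecules, by 5.5 kcal/mol.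

Now the barriers themselves. The geometry's own level has a barrier in electronic energy above the separated molecules at B3LYP-D3(BJ)/def2-SVP in the gas phase that comes to 12.5 kcal/mol. The single point that comes next yields a barrier in electronic energy above the separated molecules at ωB97X-D/def2-SVP//B3LYP-D3(BJ)/def2-SVP in the gas phase that comes to 17.1 kcal/mol. The remaining single point comes out as a barrier in electronic energy above the separated molecules at ωB97X-D/6-311+G(d,p)//B3LYP-D3(BJ)/def2-SVP in the gas phase that comes to 18.0 kcal/mol.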